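What happens to the bonds in this step, and how high is its barrier?

Begin with the groups on the reacting atoms, as drawn in `CCCc1cc[c:8]([O:1][C:2](C)=[S:6])cc1>>CCCc1cc[c:8]([S:6][C:2](C)=[O:1])cc1`. As drawn, from left to right, this step is a 1,3 shift of an aryl group from oxygen to sulfur in O-aryl thiono compounds. The reactant `CCCc1cc[c:8]([O:1][C:2](C)=[S:6])cc1` has a benzene ring with two substituents opposite each other. One is a straight propyl chain. The other is an oxygen, O1, on the ring carbon C8, which carries no hydrogen. O1 links C8 to C2. C2 bears a methyl group and is doubly bonded to the sulfur, S6, which has no other bond. O1, C2 and S6 make a chain of three atoms, with the aryl group at the oxygen end and an open sulfur at the other end. In the product `CCCc1cc[c:8]([S:6][C:2](C)=[O:1])cc1`, C8-S6 is the new bond and C8-O1 breaks. O1-C2 rises to a double bond, and C2-S6 drops to a single bond.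

Counted from the reactant at its lowest located minimum: electronic energies, gas phase, geometries from B3LYP-D3(BJ)/def2-SVP throughout. Between B3LYP-D3(BJ)/def2-SVP and ωB97M-V/def2-TZVP this step's barrier moves by +2.2 kcal/mol: from 42.6 kcal/mol to 44.8 kcal/mol. The 253 steps of its class computed alike show +1.6 kcal/mol in the median for that change, eight of ten between +1.0 kcal/mol and +2.2 kcal/mol: this step lies at the upper edge of that span. What carries over to a next step computed alike is the barrier at B3LYP-D3(BJ)/def2-SVP plus the class's median, with an allowance of 0.6 kcal/mol, as an estimate of the barrier at ωB97M-V/def2-TZVP: no fewer than eight of ten counted steps lay within the allowance. With nothing added this step's barriers at B3LYP-D3(BJ)/def2-SVP and at ωB97M-V/def2-TZVP lie 2.2 kcal/mol apart; the sum comes to 44.2 kcal/mol with the median, 0.6 kcal/mol away: within the allowance. This step is itself among the 253 steps counted.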